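Notes to self on the cycloaddition of `C/[N+:1]([O-:6])=[CH:7]/c1ccccc1F` with `C1[CH:3]=[CH:9]1`, giving `C[N:1]1[O:6][C@H:9]2C[C@H:3]2[C@H:7]1c1ccccc1F`.

Bonds as drawn: C7-C3 forms and O6-C9 forms. C7-N1 drops to a single bond, and C3-C9 drops to a single bond as well. In the starting nitrone N1 carries the formal plus and O6 the formal minus; in the product both are neutral. The product has the three-membered carbon ring still in place, now sharing an edge with the new heterocycle. At the transition state the reacting atoms form a ring of five atoms, and the approach is exo.

What I want to pin down: how high is the barrier, and what does that phrase mean for one and the same saddle point? From which starting point is it counted? What does each level give on the same geometries? What does a change of surroundings do to it?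

Convention before any number: energies are given in electronic energy at ωB97M-V/def2-TZVP//B3LYP-D3(BJ)/def2-SVP in the gas phase, unless something else is named, and a barrier is counted from the separated molecules.

In that convention the calculation finds a barrier in electronic energy above the separated molecules at ωB97M-V/def2-TZVP//B3LYP-D3(BJ)/def2-SVP in the gas phase that comes to 8.4 kcal/mol.

Starting point of the count. The two partners form a complex on the way in, and that complex is a zero of its own. Counting from it, the same saddle point has a barrier in electronic energy above the complex of the two partners at ωB97M-V/def2-TZVP//B3LYP-D3(BJ)/def2-SVP in the gas phase that comes to 13.7 kcal/mol. How far apart do the two zeros lie at the level of the geometry itself? There, counted from the complex of the two partners the barrier in electronic energy at B3LYP-D3(BJ)/def2-SVP in the gas phase is 7.0 kcal/mol higher than counted from the separated molecules. The depth of the complex is no sharp number here: in a double-zeta basis close partners borrow each other's basis functions, and that lowers both the complex and the transition state by a few kcal/mol against the separated molecules.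

Level of theory. Geometries stay fixed and only the energy evaluation is swapped: with the saddle point and the minima on both sides kept as optimised at B3LYP-D3(BJ)/def2-SVP, the barrier in electronic energy above the separated molecules in the gas phase comes to 4.0 kcal/mol at B3LYP-D3(BJ)/def2-SVP, 6.1 kcal/mol at M06-2X/6-31G(d), 7.1 kcal/mol at PBE0-D3(BJ)/def2-TZVP, 9.0 kcal/mol at ωB97X-D/6-311+G(d,p) and 8.4 kcal/mol at ωB97M-V/def2-TZVP. The shifts against the geometry's own level are worth having next to that. In electronic energy in the gas phase, the change from B3LYP-D3(BJ)/def2-SVP to M06-2X/6-31G(d)//B3LYP-D3(BJ)/def2-SVP raises the barrier, counted from the separated molecules, by 2.1 kcal/mol. In electronic energy in the gas phase, the change from B3LYP-D3(BJ)/def2-SVP to PBE0-D3(BJ)/def2-TZVP//B3LYP-D3(BJ)/def2-SVP raises the barrier, counted from the separated molecules, by 3.1 kcal/mol. In electronic energy in the gas phase, the change from B3LYP-D3(BJ)/def2-SVP to ωB97X-D/6-311+G(d,p)//B3LYP-D3(BJ)/def2-SVP raises the barrier, counted from the separated molecules, by 5.0 kcal/mol.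

The last four entries of these notes go one by one. Going from the gas phase to a conductor-like polarizable continuum model of toluene at B3LYP-D3(BJ)/def2-SVP, in electronic energy, raises the barrier, counted from the separated molecules, by 1.1 kcal/mol. Going from the gas phase to the SMD (solvation model based on density) continuum model of toluene at B3LYP-D3(BJ)/def2-SVP, in electronic energy, raises the barrier, counted from the separated molecules, by 2.2 kcal/mol. Going from the gas phase to a conductor-like polarizable continuum model of acetonitrile at B3LYP-D3(BJ)/def2-SVP, in electronic energy, raises the barrier, counted from the separated molecules, by 1.9 kcal/mol. Going from the gas phase to the SMD (solvation model based on density) continuum model of acetonitrile at B3LYP-D3(BJ)/def2-SVP, in electronic energy, raises the barrier, counted from the separated molecules, by 2.3 kcal/mol.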